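`[Br-:2].[CH3:1][Br:3]`

I start with what is drawn. C1 is a methyl carbon: three hydrogens and one bromine, Br3. The other reactant is a bare bromide ion, Br2, with the negative charge on it. Written out, the step is `[Br-:2].[CH3:1][Br:3]>>[Br:2][CH3:1].[Br-:3]`. Br2-C1 forms. C1-Br3 breaks. Br3 then carries the charge away. Nucleophile and leaving group are the same element, so both sides of the arrow show the same two species, `[Br-]` and `CBr`.

What would one say without a computer? The forecaster reasoned that identical species on both sides should leave no energy difference between them. For the height of the climb, the forecaster argued that a methyl carbon should offer an open backside approach. It reasoned that the free bromide would be solvated strongly in a polar medium, and that the transition state with its charge spread over two bromines would be solvated less well. The forecaster thought that this difference should push the barrier up. It also expected the well of the encounter complex to be shallow, so that counting from the separated molecules should give something close to the intrinsic barrier of the exchange.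

Now I need energies, and a convention for them: what follows is electronic energy at ωB97M-V/def2-TZVP on geometries from B3LYP-D3(BJ)/ma-def2-SVP (with p functions on hydrogen) in a conductor-like polarizable continuum model of acetonitrile wherever nothing else is named, with each barrier counted from the separated molecules; the geometries were optimised in that medium too.

The balance of the two sides comes next. The blind forecast of 0.0 kcal/mol for the reaction energy in electronic energy between the separate, relaxed molecules of the two sides at ωB97M-V/def2-TZVP//B3LYP-D3(BJ)/ma-def2-SVP (with p functions on hydrogen) in a conductor-like polarizable continuum model of acetonitrile is exactly the calculated value and counts as a hit.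

Then the saddle point. The calculation finds a barrier of 17.6 kcal/mol in electronic energy above the separated molecules at ωB97M-V/def2-TZVP//B3LYP-D3(BJ)/ma-def2-SVP (with p functions on hydrogen) in a conductor-like polarizable continuum model of acetonitrile. The blind forecast of 22.0 kcal/mol for the barrier in electronic energy above the separated molecules at ωB97M-V/def2-TZVP//B3LYP-D3(BJ)/ma-def2-SVP (with p functions on hydrogen) in a conductor-like polarizable continuum model of acetonitrile lies 4.4 kcal/mol over the calculated value.

That is one number for this saddle point. I walk through the kinds of energy. With the vibrational ground level added, going from electronic energy to electronic energy with zero-point energy at B3LYP-D3(BJ)/ma-def2-SVP (with p functions on hydrogen) in a conductor-like polarizable continuum model of acetonitrile moves the barrier, counted from the separated molecules, by 0.5 kcal/mol, which counts as about the same. The enthalpy of activation is the enthalpy of the saddle point minus that of the reactants, which means electronic energy plus zero-point and thermal terms. For this step, going from electronic energy to enthalpy at B3LYP-D3(BJ)/ma-def2-SVP (with p functions on hydrogen) in a conductor-like polarizable continuum model of acetonitrile moves the barrier, counted from the separated molecules, by 0.8 kcal/mol, which counts as about the same. Free energy is the next kind, and here I get a barrier of 24.2 kcal/mol in free energy (harmonic, 1 atm) above the separated molecules at ωB97M-V/def2-TZVP//B3LYP-D3(BJ)/ma-def2-SVP (with p functions on hydrogen) in a conductor-like polarizable continuum model of acetonitrile. I treat the low modes after Grimme and obtain a barrier of 24.3 kcal/mol in free energy (low modes after Grimme, 1 atm) above the separated molecules at ωB97M-V/def2-TZVP//B3LYP-D3(BJ)/ma-def2-SVP (with p functions on hydrogen) in a conductor-like polarizable continuum model of acetonitrile. I change the standard state and arrive at a barrier of 22.4 kcal/mol in free energy (low modes after Grimme, 1 M) above the separated molecules at ωB97M-V/def2-TZVP//B3LYP-D3(BJ)/ma-def2-SVP (with p functions on hydrogen) in a conductor-like polarizable continuum model of acetonitrile.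

Last, I keep the geometries and change the level of theory: on the geometries optimised at B3LYP-D3(BJ)/ma-def2-SVP (with p functions on hydrogen), the saddle point's and those of the minima on both sides, the barrier in electronic energy above the separated molecules in a conductor-like polarizable continuum model of acetonitrile comes to 13.6 kcal/mol at B3LYP-D3(BJ)/ma-def2-SVP (with p functions on hydrogen), 12.5 kcal/mol at B3LYP-D3(BJ)/def2-TZVP, 17.4 kcal/mol at M06-2X/def2-TZVP and 17.6 kcal/mol at ωB97M-V/def2-TZVP.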